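`[CH:9]#[N+:2][CH2-:7].CC[C:6]1=[CH:5]CCCC1>>CC[C@:6]12CCCC[C@H:5]1[CH:9]=[N:2][CH2:7]2`

`[CH:9]#[N+:2][CH2-:7].FC(F)(F)[C:6]1=[CH:5]CCCC1>>FC(F)(F)[C@@:6]12CCCC[C@@H:5]1[CH:9]=[N:2][CH2:7]2`

Each of the two reactions drawn here, read from left to right, is a 1,3-dipolar cycloaddition of a nitrile ylide to an alkene.

One thing changes between the two drawings: C6 of the alkene carries an ethyl group in the ethyl member and a trifluoromethyl group in the trifluoromethyl member. Everything else on the left-hand side is shared. The dipole is the bare nitrile ylide in both, a three-atom chain: C9 bears one hydrogen and a triple bond to N2, N2 carries the positive charge, and C7 is a methylene end with the negative charge. The alkene is a six-membered carbon ring with a double bond between C5 and C6, and C5 bears one hydrogen. In both members two bonds form: C9-C5 at one alkene carbon and C7-C6 at the other. No bond breaks as drawn: C5-C6 drops to a single bond, and the triple bond at C9 becomes a double bond to N2. The changed group sits directly on a reacting atom, C6, which gains the new bond to C7. Each product is a bicycle: a new five-membered ring of C5, C9, N2, C7 and C6, holding the double bond between C9 and N2, fused to the old six-membered ring. C6 ends up a ring-fusion carbon with no hydrogen, bearing the ethyl or the trifluoromethyl group.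

The level B3LYP-D3(BJ)/def2-SVP and the gas phase apply to every barrier here; two barriers that lie 1.0 kcal/mol or less apart count as too close to call; the zero of both barriers is the separated molecules; both kinds of energy are computed on one set of geometries, optimised at B3LYP-D3(BJ)/def2-SVP, with the harmonic frequencies from there; for the free energies every molecule counts as an ideal gas at 1 atm and 298.15 K; at the saddle point the two molecules move as one: of two molecules' translation and rotation only one molecule's is left, and the free energy counts that loss where the electronic energy does not.

The ethyl member's barrier stands at 10.1 kcal/mol and the trifluoromethyl member's at 5.5 kcal/mol in electronic energy: the two lie 4.6 kcal/mol apart, and the trifluoromethyl member has the lower barrier.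

In free energy the calculation gives 23.8 kcal/mol for the ethyl member and 19.1 kcal/mol for the trifluoromethyl member: the trifluoromethyl member has the lower barrier, by 4.7 kcal/mol.

The ethyl member's barrier moves by +13.7 kcal/mol from electronic energy to free energy, the trifluoromethyl member's by +13.6 kcal/mol; taken as the trifluoromethyl member's barrier less the ethyl member's, the gap is -4.6 kcal/mol in electronic energy and -4.7 kcal/mol in free energy, a move of 0.1 kcal/mol.

Across 128 counted pairs of 130 reactions in this class, a gap moves by 0.3 kcal/mol in the median where a barrier moves by 13.2 kcal/mol (sizes alone), and by 0.7 kcal/mol or less in eight pairs of ten; taken over the 94 pairs whose gap is called in electronic energy: the same order in free energy in 92, the other order in none, too close to call in 2; the class's count takes in this pair too.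

When a further pair of the class is taken up, carry the gap over from electronic energy to free energy unchanged and allow 0.7 kcal/mol, which covers eight cases of ten; the barriers themselves move at least twice as far: 13.2 kcal/mol in the median against 0.3 kcal/mol; none of these numbers says how accurate the harmonic treatment is.

This pair's gap moves by 0.1 kcal/mol, within the allowance of 0.7 kcal/mol; and the order stands: the lower barrier is the trifluoromethyl member's in electronic energy and in free energy.

How often such an estimate holds was counted on some computed cases of the class; for further cases it may hold less often.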